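The question: how high is the barrier of the step `O=[N+]([O-])c1ccc(S[C:6]([O:2][CH2:4][CH:8]=[CH2:5])=[S:9])cc1>>O=[N+]([O-])c1ccc(S[C:6](=[O:2])[S:9][CH2:5][CH:8]=[CH2:4])cc1`, and how does that height move from one kind of energy to the next?

S9-C5 has to form and O2-C4 has to break. In the same step C6-O2 rises to a double bond, S9-C6 drops to a single bond, C4-C8 rises to a double bond and C8-C5 drops to a single bond. As drawn, from left to right, this step is a concerted [3,3] rearrangement of an O-allylic thiono compound to the S-allylic thiolo compound. The atoms S9, C6, O2, C4, C8 and C5 make up the ring of the transition state, a ring of six atoms in a chair.

How high does this saddle point stand above the reactant, and what happens to that height once the vibrations enter the count? Energies are given in electronic energy at ωB97M-V/def2-TZVP//B3LYP-D3(BJ)/def2-SVP in the gas phase, unless something else is named, and a barrier is counted from the reactant at its lowest located minimum. The calculation gives the step a 28.4 kcal/mol barrier in electronic energy above the reactant at its lowest located minimum at ωB97M-V/def2-TZVP//B3LYP-D3(BJ)/def2-SVP in the gas phase.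

Zero-point energy comes next, and with it the step has a 27.2 kcal/mol barrier in electronic energy with zero-point energy above the reactant at its lowest located minimum at ωB97M-V/def2-TZVP//B3LYP-D3(BJ)/def2-SVP in the gas phase. Going from electronic energy to electronic energy with zero-point energy at B3LYP-D3(BJ)/def2-SVP in the gas phase lowers the barrier, counted from the reactant at its lowest located minimum, by 1.2 kcal/mol. For enthalpy the step shows a 26.9 kcal/mol barrier in enthalpy above the reactant at its lowest located minimum at ωB97M-V/def2-TZVP//B3LYP-D3(BJ)/def2-SVP in the gas phase. Going from electronic energy to enthalpy at B3LYP-D3(BJ)/def2-SVP in the gas phase lowers the barrier, counted from the reactant at its lowest located minimum, by 1.5 kcal/mol. Free energy is the next kind, and here the computed step carries a 28.6 kcal/mol barrier in free energy (harmonic, 1 atm) above the reactant at its lowest located minimum at ωB97M-V/def2-TZVP//B3LYP-D3(BJ)/def2-SVP in the gas phase. Going from electronic energy to free energy (harmonic, 1 atm) at B3LYP-D3(BJ)/def2-SVP in the gas phase moves the barrier, counted from the reactant at its lowest located minimum, by 0.2 kcal/mol, which counts as about the same.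

The treatment of low modes after Grimme gives each vibration an entropy between that of a harmonic oscillator and that of a free rotor, nearer the rotor the softer the vibration, while zero-point energy and enthalpy stay harmonic. Under this treatment the step has a 28.0 kcal/mol barrier in free energy (low modes after Grimme, 1 atm) above the reactant at its lowest located minimum at ωB97M-V/def2-TZVP//B3LYP-D3(BJ)/def2-SVP in the gas phase.

What of the standard state? The harmonic treatment at the other standard state comes out as a 28.6 kcal/mol barrier in free energy (harmonic, 1 M) above the reactant at its lowest located minimum at ωB97M-V/def2-TZVP//B3LYP-D3(BJ)/def2-SVP in the gas phase. The treatment after Grimme at that standard state comes out as a 28.0 kcal/mol barrier in free energy (low modes after Grimme, 1 M) above the reactant at its lowest located minimum at ωB97M-V/def2-TZVP//B3LYP-D3(BJ)/def2-SVP in the gas phase.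

Where does the step lead? The step shows a reaction energy of -19.1 kcal/mol in electronic energy between the minima at the two ends of the path at B3LYP-D3(BJ)/def2-SVP in the gas phase. It also has a reaction energy of -20.5 kcal/mol in electronic energy between the minima at the two ends of the path at ωB97M-V/def2-TZVP//B3LYP-D3(BJ)/def2-SVP in the gas phase.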